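Which bonds change when this ring gives up carbon dioxide, and what sits at the reacting atoms?

Start with the groups at the reacting atoms in the reaction as drawn: `C[C@@H:3]1[CH:4]=[C:6](c2ccccc2Cl)[CH2:8][C:5](=O)[O:1]1>>C/[CH:3]=[CH:4]/[C:6](c1ccccc1Cl)=[CH2:8].O=[C:5]=[O:1]`. C3 carries a methyl group and one hydrogen and is a stereocentre. C6 carries a phenyl ring with chlorine ortho to the point of attachment. C4 has one hydrogen, C8 is a methylene with two hydrogens, and C5 is a carbonyl carbon.

The step drawn here, read from left to right, is a retro-hetero-Diels-Alder loss of carbon dioxide from a 3,6-dihydro-2-pyranone to a diene.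

The reactant, `C[C@@H:3]1[CH:4]=[C:6](c2ccccc2Cl)[CH2:8][C:5](=O)[O:1]1`, is a six-membered ring. O1 is bonded to C3 and to C5, C5 is bonded to C8, C8 to C6, C6 by a double bond to C4, and C4 to C3, which closes the ring.

The product side holds two separate molecules. One is carbon dioxide, `O=[C:5]=[O:1]`, in which C5 is bonded to O1 and to the carbonyl oxygen and to no carbon. The other is the open-chain diene `[CH2:8]=[C:6](/[CH:4]=[CH:3]/C)c1ccccc1Cl`, with the chain C3, C4, C6, C8, drawn E at the double bond between C3 and C4 and ending in a terminal methylene at C8.

Two bonds break. C8-C5 breaks, which takes C5 away from the chain. C3-O1 breaks, which leaves O1 bonded to C5 alone. C8-C6 rises to a double bond, C4-C3 rises to a double bond, and O1-C5 rises to a double bond. C6-C4 drops to a single bond. C3 is a stereocentre on the reactant side alone.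

One set of geometries, optimised at B3LYP-D3(BJ)/def2-SVP, serves both levels; electronic energies in the gas phase are used throughout; by reaction energy is meant the difference between the separate, relaxed molecules of the two sides.

At B3LYP-D3(BJ)/def2-SVP this step's reaction energy is 3.7 kcal/mol; at B3LYP-D3(BJ)/def2-TZVP it is -3.0 kcal/mol: the reaction energy shifts by -6.7 kcal/mol; the reaction energy's sign turns between the two levels.

In this class, with 492 steps counted, the median shift is -6.4 kcal/mol, with eight of ten between -7.1 kcal/mol and -5.9 kcal/mol; among those counted, this step lies inside that span.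

As to a further step of the class, take 6.4 kcal/mol off its reaction energy at B3LYP-D3(BJ)/def2-SVP to estimate the one at B3LYP-D3(BJ)/def2-TZVP, allowing 0.7 kcal/mol, as far as that span reaches from the median; the margin is on the shift between the two levels alone, not on how accurate either level is.

For this step the rule yields 3.7 kcal/mol less 6.4 kcal/mol, that is -2.7 kcal/mol; the value computed at B3LYP-D3(BJ)/def2-TZVP is -3.0 kcal/mol; the two values lie 0.3 kcal/mol apart, inside the margin. On the same geometries ωB97M-V/def2-TZVP gives this step a reaction energy of +3.1 kcal/mol. Whether the step is uphill or downhill therefore depends on the level.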